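Look at what is drawn: `[CH2:9]=[N+:5]=[N-:4].COc1ccc(C[C:1]#[CH:2])cc1>>COc1ccc(C[C:1]2=[CH:2][N:4]=[N:5][CH2:9]2)cc1`. C1 carries a methylene group that leads on to a para-methoxyphenyl ring, and C2 carries a hydrogen. On the other partner, C9 is a bare methylene end joined to N5, and N5 is joined to N4. Which bonds must form? C9-C1 and N4-C2 are the two new bonds, C1-C2 drops from a triple to a double bond, and C9-N5 drops to a single bond. The ring of the product holds five atoms.

As drawn, from left to right, this step is a 1,3-dipolar cycloaddition of a diazo compound to an alkyne.

What would you expect from these structures alone? The forecaster reasoned that the methylene group should insulate the aryl ring from the alkyne. It judged the joining of C9 to the substituted carbon to be the less favoured orientation, and it expected a barrier above that of the mirror orientation. It thought that an unactivated alkyne should react with only moderate ease. The forecaster argued that two new bonds should replace two pi bonds. It also reasoned that the dipole's charge separation should vanish, and it expected a strongly negative reaction energy.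

So how high is the barrier? The setting, unless another is named: electronic energy, ωB97M-V/def2-TZVP//B3LYP-D3(BJ)/def2-SVP, the gas phase, with a barrier measured from the separated molecules. You start from a barrier of 16.5 kcal/mol in electronic energy above the separated molecules at ωB97M-V/def2-TZVP//B3LYP-D3(BJ)/def2-SVP in the gas phase. The blind forecast of 21.5 kcal/mol for the barrier in electronic energy above the separated molecules at ωB97M-V/def2-TZVP//B3LYP-D3(BJ)/def2-SVP in the gas phase turned out 5.0 kcal/mol too high.

Now walk through the kinds of energy. Next comes a barrier of 18.1 kcal/mol in electronic energy with zero-point energy above the separated molecules at ωB97M-V/def2-TZVP//B3LYP-D3(BJ)/def2-SVP in the gas phase. One rung on, you meet a barrier of 17.3 kcal/mol in enthalpy above the separated molecules at ωB97M-V/def2-TZVP//B3LYP-D3(BJ)/def2-SVP in the gas phase. And free energy? Here you reach a barrier of 29.5 kcal/mol in free energy (harmonic, 1 atm) above the separated molecules at ωB97M-V/def2-TZVP//B3LYP-D3(BJ)/def2-SVP in the gas phase. Treat the low modes differently and you have a barrier of 30.1 kcal/mol in free energy (low modes after Grimme, 1 atm) above the separated molecules at ωB97M-V/def2-TZVP//B3LYP-D3(BJ)/def2-SVP in the gas phase.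

For dissolved molecules, the standard state is a fixed concentration at which every species is counted. That choice leads you to a barrier of 27.6 kcal/mol in free energy (harmonic, 1 M) above the separated molecules at ωB97M-V/def2-TZVP//B3LYP-D3(BJ)/def2-SVP in the gas phase. With the other treatment of the low modes, you arrive at a barrier of 28.2 kcal/mol in free energy (low modes after Grimme, 1 M) above the separated molecules at ωB97M-V/def2-TZVP//B3LYP-D3(BJ)/def2-SVP in the gas phase.

From where else can you count? You can count from the complex that the two partners form. That zero gives a barrier of 21.0 kcal/mol in electronic energy above the complex of the two partners at ωB97M-V/def2-TZVP//B3LYP-D3(BJ)/def2-SVP in the gas phase. Its free-energy counterpart is a barrier of 24.8 kcal/mol in free energy (harmonic, 1 atm) above the complex of the two partners at ωB97M-V/def2-TZVP//B3LYP-D3(BJ)/def2-SVP in the gas phase. How far apart do the two zeros lie? Counted from the complex of the two partners the barrier in electronic energy at B3LYP-D3(BJ)/def2-SVP in the gas phase is 5.6 kcal/mol higher than counted from the separated molecules. Keep basis-set superposition in mind: with a double-zeta basis, partners that sit close use each other's basis functions, so the complex and the saddle point both come out a few kcal/mol too low relative to the separated molecules.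

Where does the step lead? You end with a reaction energy that comes to -57.2 kcal/mol in electronic energy between the separate, relaxed molecules of the two sides at ωB97M-V/def2-TZVP//B3LYP-D3(BJ)/def2-SVP in the gas phase. The path itself has a reaction energy that comes to -52.8 kcal/mol in electronic energy between the minima at the two ends of the path at ωB97M-V/def2-TZVP//B3LYP-D3(BJ)/def2-SVP in the gas phase. Its counterpart is a reaction energy that comes to -50.0 kcal/mol in electronic energy between the minima at the two ends of the path at B3LYP-D3(BJ)/def2-SVP in the gas phase. The blind forecast of -45.0 kcal/mol for the reaction energy in electronic energy between the separate, relaxed molecules of the two sides at ωB97M-V/def2-TZVP//B3LYP-D3(BJ)/def2-SVP in the gas phase turned out 12.2 kcal/mol too high.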